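The forecaster reasoned that the acyl fragment would trade a carbon-nitrogen double bond for a carbon-oxygen double bond, and it concluded that the step should be strongly exergonic. Let us put the step on the board: `CC(C)(C)[C@@H:6]([CH:5]=[CH2:4])[O:8][C:2](C(Cl)(Cl)Cl)=[NH:9]>>CC(C)(C)/[CH:6]=[CH:5]/[CH2:4][NH:9][C:2](C(Cl)(Cl)Cl)=[O:8]`. In the reactant, `[CH2:4]=[CH:5][C@@H:6]([O:8][C:2](=[NH:9])C(Cl)(Cl)Cl)C(C)(C)C`, C6 carries the tert-butyl group, a hydrogen, the oxygen O8 and the vinyl carbon C5, and C5 is double-bonded to the terminal carbon C4. O8 is joined to C2, and C2 carries the trichloromethyl group and a double bond to N9. If we walk along N9, C2, O8, C6, C5 and C4, we count six atoms, and the drawing tells us what has to happen to them. N9-C4 forms and O8-C6 breaks. C2-O8 rises to a double bond and N9-C2 drops to a single bond. C6-C5 rises to a double bond and C5-C4 drops to a single bond.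

The step drawn here, read from left to right, is a [3,3]-sigmatropic rearrangement of an allylic imidate to an amide (the Overman type).

The forecaster argued that the trichloromethyl group would help O8 carry the negative character that develops as O8-C6 loosens, and that this should bring the barrier under that of a simple imidate. It guessed a figure for the barrier on this reasoning. The forecaster reasoned that the tert-butyl group on C6 would favour heterolytic character. The forecaster pictured a dissociative transition state with O8-C6 stretched and N9-C4 still long. It concluded from the exergonic step and the stretch of these bonds that the transition state should lie early on the reaction coordinate.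

Now we turn to the calculation. The path runs in one stage. The six reacting atoms make a chair-shaped ring at the transition state. Take the breaking bond. Along the path we meet an O8-C6 distance of 1.45 Å at the reactant end of the path, and then an O8-C6 distance of 2.01 Å at the transition state. The forecast of 2.00 Å for O8-C6 is 0.01 Å shorter than the calculated value and counts as a hit. At the other end of the ring, the saddle point carries an N9-C4 distance of 2.27 Å. The forecast of 2.20 Å for N9-C4 is 0.07 Å shorter than the calculated value and counts as a hit. Past the saddle we come to an N9-C4 distance of 1.45 Å at the product end of the path.

How high is this saddle, and where does the path end? What follows is free energy (harmonic, 1 atm) at ωB97M-V/def2-TZVP on geometries from B3LYP-D3(BJ)/def2-SVP in the gas phase wherever nothing else is named, with each barrier counted from the reactant at its lowest located minimum. For the overall step the calculation has a -15.7 kcal/mol reaction energy in free energy (harmonic, 1 atm) between the separate, relaxed molecules of the two sides at ωB97M-V/def2-TZVP//B3LYP-D3(BJ)/def2-SVP in the gas phase. Next come two shifts of the barrier. Going from the gas phase to the SMD (solvation model based on density) continuum model of toluene at B3LYP-D3(BJ)/def2-SVP, in electronic energy, lowers the barrier, counted from the reactant at its lowest located minimum, by 1.1 kcal/mol. Going from the gas phase to the SMD (solvation model based on density) continuum model of acetonitrile at B3LYP-D3(BJ)/def2-SVP, in electronic energy, lowers the barrier, counted from the reactant at its lowest located minimum, by 2.3 kcal/mol. Now the height itself, on the structures we already have. Keeping the structures of the saddle point and of the minima on both sides as B3LYP-D3(BJ)/def2-SVP gave them, the barrier in free energy (harmonic, 1 atm) above the reactant at its lowest located minimum in the gas phase is 28.1 kcal/mol at B3LYP-D3(BJ)/def2-SVP, 26.9 kcal/mol at B3LYP-D3(BJ)/6-31G(d), 30.9 kcal/mol at PBE0-D3(BJ)/def2-TZVP, 33.4 kcal/mol at ωB97X-D/6-311+G(d,p) and 34.3 kcal/mol at ωB97M-V/def2-TZVP. The blind forecast of 27.0 kcal/mol for the barrier in free energy (harmonic, 1 atm) above the reactant at its lowest located minimum at ωB97M-V/def2-TZVP//B3LYP-D3(BJ)/def2-SVP in the gas phase lies 7.3 kcal/mol under the calculated value.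

Where on the path does the saddle lie? The charges are IAO charges and the bond orders are of Wiberg's kind, in the IAO basis, at B3LYP-D3(BJ)/def2-SVP. For the two bonds that form and break, the saddle point has an O8-C6 bond order of 0.34 at the transition state and an N9-C4 bond order of 0.26. In the acyl fragment we read a C2-O8 bond order of 1.38 and an N9-C2 bond order of 1.59. Along the three carbons we read a C6-C5 bond order of 1.35 and a C5-C4 bond order of 1.57. O8-C6 has covered 61% of the way to its product bond order, and N9-C4 has covered 26% of the way to its product bond order. O8-C6 is further along than N9-C4 at the transition state. The two forming and breaking bonds have made 43% of their change in bond order on average at the transition state, and the calculation assigns a synchronicity of 0.60 at the transition state. The blind forecast that the transition state would be early does not hold: the transition state is central.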